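`c1(cccc(Cl)c1)-c1[c:5]c(OC[CH:2]=[CH2:7])ncc1CO[C@@H](c1cncn1C)c1ccc(cc1)C#N`

What does it cost the radical carbon C5 to bond to the terminal alkene carbon C7 in `c1(cccc(Cl)c1)-c1[c:5]c(OC[CH:2]=[CH2:7])ncc1CO[C@@H](c1cncn1C)c1ccc(cc1)C#N>>n1c2[c:5](c(-c3cc(ccc3)Cl)c(CO[C@H](c3ccc(C#N)cc3)c3cncn3C)c1)[CH2:7][CH:2]CO2`?

In kind, the step is a six-membered ring closure by an aryl radical onto an allyl group.

The reactant carries its unpaired electron on C5, a carbon of the pyridine ring that bears no hydrogen. One ring neighbour of C5 holds the allyloxy oxygen, and the other holds the chlorophenyl group. That oxygen is joined through a methylene group to C2, and C2 is doubly bonded to C7, the methylene end of the allyl group. One bond forms, C7-C5. C7-C2 becomes a single bond, and in the product the unpaired electron stands on C2. The rest of the molecule, with the stereocentre between the methylimidazole and cyanophenyl rings, is drawn unchanged on both sides.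

Two questions are open: how far apart are C7 and C5 at the saddle, and how has C7-C2 changed there? The optimised transition state has C7-C5 at 2.33 Å at the saddle point and a C7-C2 distance of 1.35 Å in the transition state. The drawn double bond shows C7-C2 of length 1.32 Å at the reactant end of the path. The new ring shows C7-C5 measuring 1.51 Å at the path's end and a C7-C2 distance of 1.48 Å in the path's last minimum.

How high does the barrier lie, and where does the step end? For the energies, the scale is gas-phase electronic energy, from the minimum on the reactant side. Both energies and geometries stem from a neural network potential, OrbMol v2. The ring closure has a 4.7 kcal/mol barrier. The step then comes out with a reaction energy of -38.7 kcal/mol, between the path's two minima. The path was traced from one initial conformer. The potential imitates ωB97M-V/def2-TZVPD.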